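What would you think on seeing `CC[C:5]([CH2:3][O:4][CH:6]=[CH2:8])=[CH2:7]` next to `CC[C:5](=[CH2:3])[CH2:7][CH2:8][CH:6]=[O:4]`? The forecaster thought at once of a shift in which a six-atom ring of reacting atoms passes its bonds around in one go. Let us read the drawing before we follow that thought. O4 sits between C3 and C6. C6 carries a double bond to C8, and C5 carries a double bond to C7 as well as the ethyl group. On the way to the aldehyde, C8-C7 forms and O4-C3 breaks. C6-O4 rises to a double bond and C3-C5 rises to a double bond. C8-C6 drops to a single bond, and C5-C7 drops to a single bond. The path we look at today is the one whose ring at the transition state has the boat shape.

Now the forecast. The forecaster reasoned that the ethyl group stands on the middle carbon of the allyl part, away from the two ends where bonds are made and broken, so that it should change the barrier only slightly. It reasoned that the vinyl end carries no substituent, so that no special polarisation should help. The forecaster therefore expected a barrier close to that of the parent ether. It thought that the boat would cost something extra, because of eclipsing around the ring and poorer overlap between the two termini.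

What about the geometry? The forecaster pictured a saddle point in which the termini would stand rather wide apart, since the boat was thought to keep them at a greater distance than a chair would. It expected the carbon-oxygen bond to be clearly stretched yet still short of gone. The forecaster judged that each of the two bonds would have passed on roughly the middle share of its bond order, so that the transition state should be central.

So much for what you can do with the structures alone. Let us go through the calculation, starting with the geometry. How long is the new carbon-carbon contact? The optimised saddle point has a C8-C7 distance of 2.40 Å at the transition state, on its way to a C8-C7 distance of 1.54 Å at the product end of the path. For this contact, the blind forecast of 2.25 Å for C8-C7 at the transition state came out 0.15 Å too short, which counts as a hit.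

Next you ask about the bond to oxygen. It starts from an O4-C3 distance of 1.42 Å at the reactant end of the path, and the saddle point shows an O4-C3 distance of 1.94 Å at the transition state. The forecast of 1.95 Å for O4-C3 came out 0.01 Å too long, which counts as a hit.

Lengths tell you where the atoms are; how far have the bonds themselves come? A word on terms: by bond order is meant the Wiberg bond order in the IAO basis, by charge the IAO charge, at B3LYP-D3(BJ)/def2-SVP. In the calculation, C8-C7 has made 30% of its change in bond order at the transition state, and O4-C3 has made 56% of its change in bond order. So C8-C7 has come less far than the roughly middle share that the forecaster expected of each bond. The four bonds that only change their order can be read at the same point. On the oxygen side the saddle point has a bond order of 1.40 for C6-O4 and a bond order of 1.52 for C8-C6. On the allyl side you find a bond order of 1.37 for C3-C5 and a bond order of 1.51 for C5-C7. For the pair that forms and breaks, the two forming and breaking bonds have made 43% of their change in bond order on average. On the place of the saddle point along the path, the blind forecast that the transition state would be central holds: the saddle point is central.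

That leaves the energies. Note the convention once: the level is M06-2X/def2-TZVP//B3LYP-D3(BJ)/def2-SVP in the gas phase and the energies are given in electronic energy, unless something else is named; a barrier is counted from the reactant at its lowest located minimum. Where does the reaction end up? The computed balance is a reaction energy in electronic energy between the separate, relaxed molecules of the two sides at M06-2X/def2-TZVP//B3LYP-D3(BJ)/def2-SVP in the gas phase that comes to -14.0 kcal/mol. And how high is the climb through the boat? The saddle point stands for a 38.8 kcal/mol barrier in electronic energy above the reactant at its lowest located minimum at M06-2X/def2-TZVP//B3LYP-D3(BJ)/def2-SVP in the gas phase. Here the blind forecast of 32.0 kcal/mol for the barrier in electronic energy above the reactant at its lowest located minimum at M06-2X/def2-TZVP//B3LYP-D3(BJ)/def2-SVP in the gas phase came out 6.8 kcal/mol too low.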